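Bonds to make and break, by atom label, in this step: `COC(OC)/[C:7]([CH:3]=[CH2:1])=[CH:8]/[CH:6]=[C:5]=O>>COC(OC)[C:7]1=[CH:3][CH2:1][C:5](=O)[CH:6]=[CH:8]1`.

The step drawn here, read from left to right, is a six-electron ring closure of a dienylketene to a cyclohexa-2,4-dienone.

Bond list, for my own sanity: C1-C5 is the one new bond, no bond on the drawing breaks, and the other five bonds on the list are changes of order along the chain.

Reactant, atom by atom: an open chain of six carbons, running C1, C3, C7, C8, C6, C5, with an oxygen at the C5 end. C1 is a terminal methylene carbon with two hydrogens, double-bonded to C3, and C3 bears one hydrogen. C3 is joined by a single bond to C7. C7 has no hydrogen; it bears the dimethoxymethyl group, a carbon with one hydrogen and two methoxy groups, and it is double-bonded to C8. C8 bears one hydrogen and is joined by a single bond to C6. C6 bears one hydrogen and is double-bonded to C5, and C5 is the central carbon of the ketene, with no hydrogen and a double bond to oxygen. The C7-C8 double bond is drawn with C3 and C6 on the same side and the dimethoxymethyl group on the opposite side.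

Going round the chain: C1-C5 forms, joining the methylene end to the ketene carbon. C5-C6 drops to a single bond. C6-C8 rises to a double bond. C8-C7 drops to a single bond. C7-C3 rises to a double bond. C3-C1 drops to a single bond.

New in the product: a six-membered carbon ring, closed by C1-C5. C1 is now a ring methylene with its two hydrogens, C5 is a ring ketone carbon with its oxygen, and the dimethoxymethyl group is a substituent on the ring at C7.

In this class one molecule passes through the saddle point; level, geometries and harmonic frequencies: B3LYP-D3(BJ)/def2-SVP; an ideal gas, 298.15 K, 1 atm; barriers count from the reactant at its lowest located minimum.

From electronic to Gibbs free energy a barrier adds three changes: zero-point energy, thermal enthalpy, and entropy times minus the temperature.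

The barrier goes from 10.9 kcal/mol in electronic energy to 11.6 kcal/mol in free energy: by +0.7 kcal/mol.

One molecule keeps its translation and nearly all its rotation: the entropy term alone comes to +1.7 kcal/mol.

Over 66 counted reactions of the class: a median of +1.3 kcal/mol, +0.7 kcal/mol to +2.1 kcal/mol for four in five; here it lies at the lower end of that range.

What to try on a further reaction of the class: add 1.3 kcal/mol, allow a margin of 0.8 kcal/mol; at least four cases in five stayed inside that.

This reaction's own sum, 12.2 kcal/mol, misses the computed 11.6 kcal/mol by 0.6 kcal/mol: inside the margin.

How often such an estimate holds was counted on some computed cases of the class; for further cases it may hold less often.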